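I begin with the groups beside the moving bond. In compound P, `O=C(O)[C@H]1CNC[C@@H](CN/N=[CH:5]/[c:2]2ccc[cH:4][c:9]2-[c:6]2[cH:3]ccc(F)[c:10]2[F:8])C1`, a benzene ring on C9 meets a second benzene ring on C6. Next to the axis of compound P, C4 bears a hydrogen, C2 bears an alkene or imine carbon, C3 bears a hydrogen and C10 bears a fluorine. I read the group on C2 as a hydrazone arm, and H5 sits on its imine carbon. That arm runs out to a piperidine ring with a carboxylic acid on it. The ring on C6 carries a second fluorine, one step past F8.

Now compound Q, `C[C:20]1=[C:18]([c:13]2[n:14](-[c:15]3[cH:16]ccc[c:17]3[F:19])[n:11]c[n:21]2)[C@@H](c2ccc(Cl)c(Cl)c2)n2nccc2N1`. Here a triazole ring meets a benzene ring at N14-C15. Around N14-C15 of compound Q, C13 bears an alkene or imine carbon, N11 is bare, C17 bears a fluorine and C16 bears a hydrogen. I follow C13 outward and reach C18. That atom belongs to a ring fused to a pyrazole, with a methyl group on C20 and a dichlorophenyl group on the next ring carbon.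

I lay the two axes together. Both join aromatic rings, and both hold a fluorine on one flank. The axis of compound P runs from carbon to carbon. The axis of compound Q runs from nitrogen to carbon, and it leaves a ring nitrogen as one neighbour. Each shows a biaryl-type turn through the plane. I want figures for each step of that turn. The source of energies and geometries is OrbMol v2 (a neural network potential).

I walk compound P through first. The twist about C9-C6 of compound P goes from about 60° in the first minimum to 5° in the transition state and to about 60° in the second minimum. At the saddle point C2 of compound P faces C3 and C4 faces C10. The torsion C2-C9-C6-C10 of compound P is 173° at the saddle. I check each edge of the passage in turn. On the edge where C2 of compound P faces C3, the closest contact at the saddle point is H5···H3 at 2.00 Å. Where C4 of compound P passes C10, the nearest approach is H4···F8 at 1.97 Å. Then I look at the hinge itself. In the first minimum C9-C6 of compound P is 1.49 Å, at the transition state 1.51 Å, in the second minimum 1.49 Å. The angle C4-C9-C6 of compound P reads 120° at the transition state, against 119° in the first minimum and 120° in the second minimum. I am ready for energies. Counting starts at the starting minimum, in gas-phase electronic energy. I write down a barrier of 13.1 kcal/mol for compound P as the cost of this crossing. Each barrier comes from one starting conformer only. The end of compound P lies at 0.7 kcal/mol against the start, which counts as level.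

I repeat the walk on compound Q. The angle between the two ring planes of compound Q goes from about 65° in the first minimum to 3° at the transition state and to about 60° in the second minimum. At the transition state C13 of compound Q faces C16 and N11 faces C17. At the saddle point the dihedral angle C13-N14-C15-C17 of compound Q comes to 175°. Where C13 of compound Q passes C16, C18···H16 closes to 2.33 Å in the transition state. Where N11 of compound Q passes C17, the nearest approach is N11···F19 at 2.57 Å. Again I stop at the hinge. N14-C15 of compound Q reads 1.43 Å in the transition state, against 1.42 Å in the first minimum and 1.42 Å in the second minimum. The angle C13-N14-C15 of compound Q moves from 129° through 132° in the transition structure to 130°. I glance back at the fused ring on C18. The group joined through C18-C13 of compound Q turns as well. The energy entry for this crossing reads a barrier of 7.9 kcal/mol for compound Q. End minus start of compound Q is 0.7 kcal/mol, too little to call one the lower.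

Which one crosses at the cheaper cost? Compound Q passes over a barrier 5.2 kcal/mol lower than that of compound P. I hold that gap with care, and I look again at the two far ends of the drawings. These are different molecules, so a gap in barrier need not come from the axis alone. I also note how far my search went. One transition state was computed for each molecule, and others may exist. One last line belongs with my figures. The potential mimics ωB97M-V/def2-TZVPD.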